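The case pairs `CC(=O)[CH:1]=[N+:9]=[N-:2]` with `C[C:7](CO)=[CH2:6]`. In the first partner C1 carries one hydrogen and an acetyl group and is joined to N9, which in turn is joined to the terminal nitrogen N2; as drawn, N9 bears the positive and N2 the negative formal charge. In the second partner the double bond C7-C6 runs between a carbon that holds a methyl group and a hydroxymethyl group, C7, and an unsubstituted methylene end, C6. The product `CC(=O)[C@H:1]1[N:9]=[N:2][CH2:6][C@@:7]1(C)CO` is a ring of five atoms as drawn, and both C1 and C7 are stereocentres in it.

The drawn structures fix what must happen. The bond C1-C7 forms, and the bond N2-C6 forms. C1-N9 drops to a single bond, and C7-C6 drops to a single bond as well. The substituted carbon of the alkene thus ends up next to the carbon that bears the acetyl group, while the methylene end is attached to nitrogen. At the transition state the reacting atoms form a ring of five atoms, and the carbonyl of the acetyl group is turned s-trans to the reacting double bond C1-N9.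

Three questions remain open after this reading. How do the atoms of the two new bonds stand at the reactant end of the path, and what is the energy there? Where on the path does the transition state lie? Do the bond changes come in one stage or in several?

Two conventions are needed for what comes next. Throughout, the bond orders are of Wiberg's kind, in the IAO basis. Further, energies are given in electronic energy at B3LYP-D3(BJ)/def2-SVP in the gas phase, unless something else is named, and a barrier is counted from the complex of the two partners.

The place to begin is the reactant end, with the two pairs of atoms that are to be joined, C1 with C7 and N2 with C6. In the computed path, 2% into the stretch of the path in which the bonds change, the electronic energy at B3LYP-D3(BJ)/def2-SVP in the gas phase stands at 14.9 kcal/mol above the complex of the two partners; C1-C7 is 2.69 Å long (bond order 0.05), N2-C6 is 2.54 Å long (0.06).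

What to look for next is the top of the profile and its position. According to the calculation, the transition state comes at 41% of the stretch of the path in which the bonds change. On the matter of its character, judged by how far the bond changes have come, the transition state is early. The height of this point is a barrier in electronic energy above the complex of the two partners at B3LYP-D3(BJ)/def2-SVP in the gas phase that comes to 26.3 kcal/mol. A single-point treatment on the same geometry yields a barrier in electronic energy above the complex of the two partners at ωB97M-V/def2-TZVP//B3LYP-D3(BJ)/def2-SVP in the gas phase that comes to 28.6 kcal/mol.

Which of the two new bonds has come further at this point? Here N2-C6 and C1-C7 are about equally far along at the transition state. As to the form of the whole course, along the path the bonds change in one stage.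

It remains to look at the same two contacts on the product side of the summit, where the lengths and bond orders of C1-C7 and N2-C6 can be read again beside the energy. In the optimised path, 48% into the stretch of the path in which the bonds change, the electronic energy at B3LYP-D3(BJ)/def2-SVP in the gas phase stands at 25.7 kcal/mol above the complex of the two partners; C1-C7 is 2.21 Å long (bond order 0.42), N2-C6 is 2.07 Å long (0.48).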